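The ring of `COc1ccc([C:8]2=[CH:7][CH2:2][C:4](=O)[O:6][C@@H:5]2C)cc1` has six atoms: C8, C7, C2, C4, O6 and C5. C8 carries a para-methoxyphenyl group and is doubly bonded to C7. C5, the ring neighbour of C8, carries a methyl group and a hydrogen and is bonded to the ring oxygen O6. C4 is the carbonyl carbon of the ester group, and C2 is a methylene carbon between C4 and C7. The step as drawn is `COc1ccc([C:8]2=[CH:7][CH2:2][C:4](=O)[O:6][C@@H:5]2C)cc1>>COc1ccc(/[C:8]([CH:7]=[CH2:2])=[CH:5]\C)cc1.O=[C:4]=[O:6]`. Reading across the arrow, C2-C4 breaks and C5-O6 breaks. C2-C7 rises to a double bond, C8-C5 rises to a double bond, and C7-C8 drops to a single bond. O6-C4 rises to a double bond. C4 and O6 leave as carbon dioxide, `O=C=O`, and C2, C7, C8 and C5 remain as the diene `[CH2:2]=[CH:7]/[C:8](=[CH:5]/C)c1ccc(OC)cc1`, which keeps the para-methoxyphenyl group on C8 and the methyl group on C5.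

As drawn, from left to right, this step is a retro-hetero-Diels-Alder loss of carbon dioxide from a 3,6-dihydro-2-pyranone to a diene.

How high is the saddle point on this path, and what separates the two sides in energy? The saddle point and the minima on both sides were optimised at B3LYP-D3(BJ)/def2-SVP, and each of the other levels named here is a single point on those geometries. Barriers are counted from the reactant at its lowest located minimum; unless something else is named they are given in electronic energy, in the gas phase, at B3LYP-D3(BJ)/def2-SVP. For the saddle point, the calculation arrives at a barrier of 37.2 kcal/mol in electronic energy above the reactant at its lowest located minimum at B3LYP-D3(BJ)/def2-SVP in the gas phase. The two sides of the step are separated by a reaction energy of 5.0 kcal/mol in electronic energy between the separate, relaxed molecules of the two sides at B3LYP-D3(BJ)/def2-SVP in the gas phase.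

How far do these two numbers differ from level to level for this one saddle point? The next functional to take is that of M06-2X/6-31G(d), which comes with its own basis set. Single points on those geometries yield a barrier of 46.1 kcal/mol in electronic energy above the reactant at its lowest located minimum at M06-2X/6-31G(d)//B3LYP-D3(BJ)/def2-SVP in the gas phase. In electronic energy in the gas phase, the change from B3LYP-D3(BJ)/def2-SVP to M06-2X/6-31G(d)//B3LYP-D3(BJ)/def2-SVP raises the barrier, counted from the reactant at its lowest located minimum, by 9.0 kcal/mol. The two sides now stand at a reaction energy of 10.4 kcal/mol in electronic energy between the separate, relaxed molecules of the two sides at M06-2X/6-31G(d)//B3LYP-D3(BJ)/def2-SVP in the gas phase.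

A third functional comes with the basis set of the geometry's own level, in PBE0-D3(BJ)/def2-SVP. What does the saddle point come to there? Evaluated on those geometries, the step has a barrier of 42.1 kcal/mol in electronic energy above the reactant at its lowest located minimum at PBE0-D3(BJ)/def2-SVP//B3LYP-D3(BJ)/def2-SVP in the gas phase. In electronic energy in the gas phase, the change from B3LYP-D3(BJ)/def2-SVP to PBE0-D3(BJ)/def2-SVP//B3LYP-D3(BJ)/def2-SVP raises the barrier, counted from the reactant at its lowest located minimum, by 5.0 kcal/mol. For the two sides, the same level has a reaction energy of 11.7 kcal/mol in electronic energy between the separate, relaxed molecules of the two sides at PBE0-D3(BJ)/def2-SVP//B3LYP-D3(BJ)/def2-SVP in the gas phase.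

There remains PBE0-D3(BJ)/def2-TZVP, where the functional name stays and the basis set is another one. What happens to the number when only the basis set is exchanged? On the same geometries, the step now has a barrier of 39.5 kcal/mol in electronic energy above the reactant at its lowest located minimum at PBE0-D3(BJ)/def2-TZVP//B3LYP-D3(BJ)/def2-SVP in the gas phase. In electronic energy in the gas phase, the change from B3LYP-D3(BJ)/def2-SVP to PBE0-D3(BJ)/def2-TZVP//B3LYP-D3(BJ)/def2-SVP raises the barrier, counted from the reactant at its lowest located minimum, by 2.3 kcal/mol. The two sides of the step here stand at a reaction energy of 6.8 kcal/mol in electronic energy between the separate, relaxed molecules of the two sides at PBE0-D3(BJ)/def2-TZVP//B3LYP-D3(BJ)/def2-SVP in the gas phase.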